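`[H]/[O+]=[C-:7]\[O:2][C:4](C)(O)[CH:3](C)C`

The bonds change within a ring of five atoms at the saddle point: C7, O2, C4, C3 and H3. In the reactant `[H]/[O+]=[C-:7]\[O:2][C:4](C)(O)[CH:3](C)C` the carbon C7 carries a formal negative charge beside a protonated, positively charged oxygen, and it is tied through O2 to the quaternary carbon C4. C4 bears a methyl group, a hydroxyl group and the isopropyl carbon C3, and C3 holds the hydrogen H3. Read around the ring, H3 and C7 are its two open ends. In the step, C7-H3 forms. C3-H3 breaks, and C4-O2 breaks as well. C4-C3 and C7-O2 rise to double bonds, the bond from C7 to the protonated oxygen drops to a single bond, and the molecule parts into `O=CO` and the enol `CC(C)=C(C)O`. The whole change is written `[H]/[O+]=[C-:7]\[O:2][C:4](C)(O)[CH:3](C)C>>O[CH:7]=[O:2].C[C:4](O)=[C:3](C)C`.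

How high is the saddle point of this hydrogen transfer with cleavage, and how does the answer depend on the level at which the energy is evaluated? An energy needs its convention: the level is B3LYP-D3(BJ)/def2-SVP in the gas phase and the energies are given in electronic energy, unless something else is named; a barrier is counted from the minimum at the reactant end of the path. The saddle point and the minima on both sides of it were optimised at that level; the other two levels are single points on those same structures.

The shifts come before the barriers. Leaving out the dispersion term is one change of level: going from B3LYP-D3(BJ)/def2-SVP to B3LYP/def2-SVP//B3LYP-D3(BJ)/def2-SVP, in electronic energy in the gas phase, moves the barrier, counted from the minimum at the reactant end of the path, by 0.1 kcal/mol, which counts as about the same. For the other change of level, going from B3LYP-D3(BJ)/def2-SVP to ωB97M-V/def2-TZVP//B3LYP-D3(BJ)/def2-SVP, in electronic energy in the gas phase, raises the barrier, counted from the minimum at the reactant end of the path, by 7.6 kcal/mol.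

Now the barriers themselves, taken level by level. At the geometry's own level the calculation finds a barrier of 19.4 kcal/mol in electronic energy above the minimum at the reactant end of the path at B3LYP-D3(BJ)/def2-SVP in the gas phase. The single points with the dispersion term removed yield a barrier of 19.5 kcal/mol in electronic energy above the minimum at the reactant end of the path at B3LYP/def2-SVP//B3LYP-D3(BJ)/def2-SVP in the gas phase. The remaining single points come out as a barrier of 27.1 kcal/mol in electronic energy above the minimum at the reactant end of the path at ωB97M-V/def2-TZVP//B3LYP-D3(BJ)/def2-SVP in the gas phase.

What do the same three levels say about the energy between the two ends of the path, from the reactant to the pair of products? The optimised minima are separated by a reaction energy of -32.4 kcal/mol in electronic energy between the minima at the two ends of the path at B3LYP-D3(BJ)/def2-SVP in the gas phase. The next level in the order has a reaction energy of -34.4 kcal/mol in electronic energy between the minima at the two ends of the path at B3LYP/def2-SVP//B3LYP-D3(BJ)/def2-SVP in the gas phase. For the final level the result is a reaction energy of -26.1 kcal/mol in electronic energy between the minima at the two ends of the path at ωB97M-V/def2-TZVP//B3LYP-D3(BJ)/def2-SVP in the gas phase.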